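Notes to self on `C[N:5](C)[CH2:2][N:7](O)[CH2:6]N>>O[N:7]=[CH2:2].C[N:5](C)[CH2:6]N`. Read the drawing before anything else. The reactant `C[N:5](C)[CH2:2][N:7](O)[CH2:6]N` has a central nitrogen, N7, that carries a hydroxy group and two methylene carbons, C2 and C6. C2 bears the dimethylamino nitrogen N5. C6 bears a primary amino group. In the products, N7 and C2 sit in `[CH2:2]=[N:7]O`, and N5 sits on C6 in `C[N:5](C)[CH2:6]N`. The bookkeeping: C6-N5 forms, C6-N7 breaks, C2-N5 breaks, and C2-N7 rises to a double bond. The reacting atoms C2, N5, C6 and N7 form a ring of four atoms at the transition state.

What would one expect from the structures alone? The forecaster reasoned that the lone pair on N7 would push toward C2 as C2-N5 stretches, so that C2 should never be left bare. It thought the amino group on C6 would support positive character there while N5 comes in. The forecaster judged N5 to be a competent nucleophile thanks to its methyl groups. These helpers should ease the barrier, the forecaster argued, but it thought that the tight four-membered arrangement and the breaking of a strong carbon-nitrogen bond would keep the cost up. For the geometry, the forecaster expected the push from N7 to leave C2-N5 clearly stretched. It expected C6-N5 to be somewhat longer than that, since C6 would still be gripped by N7. The forecaster concluded that C2-N5 should be the further along of the two.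

The RGD1 data set reports no path followed from this saddle point at a DFT level; it assigned the saddle point to this reaction with a trained classifier. The saddle point and the energies are the set's: electronic energies at B3LYP-D3/TZVP in the gas phase, each side as the set optimised it, each molecule on its own. Ours, at B3LYP-D3(BJ)/def2-SVP on the set's geometries, are the bond orders (Wiberg, IAO basis) and the IAO charges.

Now the geometry of the four-membered ring. The optimised saddle point has C6-N5 at 2.49 Å and C6-N7 at 2.63 Å and C2-N5 at 1.52 Å at the transition state. For the new bond, the forecast of 2.15 Å for C6-N5 came out 0.34 Å too short. On the dimethylamino side, the forecast of 2.05 Å for C2-N5 came out 0.53 Å too long. Next question: how far has each bond come in bond order? In shares, C6-N5 has made 18% of its change in bond order, and C2-N5 has made 13% of its change in bond order. The blind forecast that C2-N5 would be further along than C6-N5 at the transition state does not hold: C6-N5 and C2-N5 are about equally far along at the transition state. The third bond is worth a separate look: C6-N7 has made 73% of its change in bond order at the transition state. Set against the other breaking bond, the bond order of C6-N7 at the transition state, 0.26, is smaller than that of C2-N5, 0.89. The forecast that C6 would still be gripped by N7 does not hold: C6-N7 is already largely broken. The remaining ring bond shows a C2-N7 bond order of 1.15 at the transition state. Over the whole set, the three forming and breaking bonds have made 35% of their change in bond order on average, and the saddle point is early.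

Then the energies. The calculation finds a 56.8 kcal/mol barrier above the reactant. As for the height, the blind forecast of 38.0 kcal/mol for the barrier came out 18.8 kcal/mol too low. Comparing the two sides gives a reaction energy of 9.8 kcal/mol. For the way back there is a reverse barrier above the separate products that comes to 47.0 kcal/mol.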